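`[H]/N=[C:9](\C)[CH:3](O)[C:1](=[O:4])[NH2:7]`

In the reactant, C3 carries a hydroxyl group and one hydrogen, and it stands between the amide carbon C1 and the imine carbon C9: `[H]/N=[C:9](\C)[CH:3](O)[C:1](=[O:4])[NH2:7]>>O[CH:3]=[C:1]=[O:4].[H]/N=[C:9](\C)[NH2:7]`. A carbon-nitrogen bond forms, a carbon-carbon bond breaks, a carbon-nitrogen bond breaks and a carbon-carbon single bond becomes a double bond: this pattern the step shares with the other members of its class, steps that start from one molecule, all from two public data sets, all recomputed alike. Of a structure only the changing bonds, and which of them have an atom in common, decide on membership; 10 non-hydrogen atoms is the largest member's size.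

The reactant is a single open chain with no ring as drawn. C9 bears a methyl group and a double bond to a nitrogen that carries one hydrogen. C1 bears the carbonyl oxygen O4 and the amide nitrogen N7, and N7 carries two hydrogens. C3-C9 breaks, which cuts the carbon chain in two. C1-N7 breaks and C9-N7 forms, so N7 changes its carbon partner from C1 to C9. C3-C1 rises to a double bond. At the saddle point, four of the five labelled atoms form a ring, and the other labelled atom lies outside it. Two molecules come out of the one. The first is a ketene: C1 now bears double bonds to C3 and O4, and C3 bears the hydroxyl group and its hydrogen. The second is an amidine: C9 now bears the methyl group, the imine nitrogen and N7 with its two hydrogens.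

Both barriers are electronic energies in the gas phase, counted from the minimum at the reactant end of the path, on geometries from B3LYP-D3(BJ)/def2-SVP. This step's barrier is 75.4 kcal/mol at M06-2X/def2-TZVP and 75.8 kcal/mol at ωB97M-V/def2-TZVP: it moves by +0.4 kcal/mol. The class's own record, 419 steps computed alike: a median move of +0.1 kcal/mol, eight of ten from -1.2 kcal/mol to +1.2 kcal/mol: this step lies inside that span. A small median move, +0.1 kcal/mol: the allowance is what to mind; take the barrier at M06-2X/def2-TZVP of a next step computed alike and add the median of its class; the barrier at ωB97M-V/def2-TZVP should lie within 1.3 kcal/mol of that: of the steps counted, eight of ten or more bear that out. Taken as it is, this step's barrier at M06-2X/def2-TZVP misses the one at ωB97M-V/def2-TZVP by 0.4 kcal/mol; with the median added the sum reads 75.5 kcal/mol and misses by 0.3 kcal/mol: within the allowance. This step is itself among the 419 steps counted.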